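Which bonds have to be made and which broken in `Fc1cccc([C@:9]23O[C@H:8]([CH:1]=[CH:3]2)[C:7](C(F)(F)F)=[C:5]3C(F)(F)F)c1>>Fc1cccc(-[c:9]2o[cH:8][c:7](C(F)(F)F)[c:5]2C(F)(F)F)c1.[CH:3]#[CH:1]`? C9-C3 and C8-C1 break, and the two atoms of each pair part company. The new bonding is all a matter of order, among atom pairs already joined in the reactant. The bicyclic reactant `Fc1cccc([C@@]23C=C[C@@H](O2)C(C(F)(F)F)=C3C(F)(F)F)c1` gives the furan `Fc1cccc(-c2occ(C(F)(F)F)c2C(F)(F)F)c1` and the alkyne `C#C`. As drawn, from left to right, this step is a retro-Diels-Alder loss of an alkyne from a 7-oxanorbornadiene to a furan.

What does the reactant look like around these atoms? C9 and C8 are its two bridgeheads, and three bridges run between them. The oxygen atom is a bridge of one atom. C3 and C1 form a bridge of two carbons, joined by a double bond, with C3 on C9 and C1 on C8. C5 and C7 form the other bridge of two carbons, also joined by a double bond, with C5 on C9 and C7 on C8. The two carbon bridges and the bridgeheads make up a six-membered ring, and the oxygen bridge closes a five-membered ring with each carbon bridge.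

What leaves? The bridge of C1 and C3 goes as a whole. Once C9-C3 and C8-C1 are broken, these two carbons are bonded only to each other and to one hydrogen each. The bond between them is drawn double in the reactant and triple in the alkyne.

What remains? The atoms O, C9, C5, C7 and C8 remain as the five-membered ring of the furan. Within this ring C9-C5 rises to a double bond and C7-C8 rises to a double bond, while C5-C7 drops to a single bond.

What does the step carry at its reacting atoms? The two bridgeheads are unlike. C9 bears a fluorophenyl ring, with the fluorine meta to C9, and has no hydrogen. C8 bears one hydrogen. Each of C5 and C7 carries a trifluoromethyl group, one next to each bridgehead. C3 and C1 carry hydrogen alone. The furan keeps all of these groups: the fluorophenyl ring on C9, the trifluoromethyl groups on C5 and C7, and the hydrogen on C8.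

A bond's progress is the share made of its change in Wiberg bond order from end to end of the path; the energies, electronic, in the gas phase, at B3LYP-D3(BJ)/def2-SVP, count from the minimum at the reactant end of the path. This step's barrier is 34.0 kcal/mol and its reaction energy +6.5 kcal/mol. The saddle point in numbers: C9-C3 2.19 Å (bond order 0.36) and C8-C1 2.06 Å (bond order 0.43).

On the mean the two breaking bonds have come 59% of their way at the saddle point; the 90 steps of its class computed alike show a median of 60%, eight of ten between 59% and 62%: this step lies at the lower edge of that span, within a point of its end. Of these steps the half with a reaction energy of +11.2 kcal/mol or under has its saddle points at a median of 60%, the other half at 61%: within a point of each other: in this class the two halves do not part; this step is of the less uphill half. Three classes, computed alike and ordered by their median reaction energies, each with that median and, behind it, the median of how far the bonds have come at its saddle points: 46 steps of the kind a 1,3-dipolar cycloaddition of a nitrile ylide to an alkyne: -91.5 kcal/mol, 16%; 299 steps of the kind a 1,3-dipolar cycloaddition of a sulfine (a thiocarbonyl oxide) to an alkene: -30.6 kcal/mol, 37%; this step's own class, 90 steps: +11.2 kcal/mol, 60%. In this step's class the bonds have come within 2 points of the class's median in eight of ten or more of the steps: so much to allow for on a next step of the class. At the more reliable ωB97M-V/def2-TZVP the median reaction energy for the 1,3-dipolar cycloaddition of a sulfine to an alkene would be about -27 kcal/mol in place of -30.6 kcal/mol.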